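Begin with me at the reactant end of the path, before any bond has started to change. The reaction as drawn is `O=[C:6]=[CH:8]Br.CCC[CH:2]=[O:9]>>CCC[C@@H:2]1[C@@H:8](Br)[C:6](=O)[O:9]1`. As drawn, from left to right, this step is a [2+2] cycloaddition of a ketene with a carbonyl compound to a beta-lactone.

What do you have on the left? Two small molecules. One of them, `O=[C:6]=[CH:8]Br`, is a ketene carrying a bromine. Look at its two labelled carbons. C6 is the central carbon of the ketene: it holds a double bond to an oxygen and a double bond to C8, and nothing else. C8 is the end carbon of that unit, and it bears one bromine and one hydrogen. The other molecule, `CCC[CH:2]=[O:9]`, is butanal, an aldehyde. Its carbonyl carbon is C2 and its carbonyl oxygen is O9. C2 bears one hydrogen and a straight propyl group, and O9 is bonded to C2 alone.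

And on the right? The product, `CCC[C@H:2]1[O:9][C:6](=O)[C@@H:8]1Br`, is a beta-lactone with a four-membered ring. Walk round that ring: C2 is bonded to C8, C8 to C6, C6 to O9, and O9 back to C2.

Which bonds have to change to get there? Two bonds form, and each joins one molecule to the other. C8-C2 forms between the bromine-bearing carbon and the aldehyde carbon. C6-O9 forms between the central carbon of the ketene and the aldehyde oxygen. C8-C6 drops to a single bond, and C2-O9 drops to a single bond. Those two pairs of atoms stay bonded, so no bond breaks outright as drawn.

What stands at the reacting atoms in the product? C2 still carries its propyl group and its hydrogen. C8 still carries its bromine and its hydrogen, and it sits next to the carbonyl carbon of the lactone. C6 keeps the oxygen that it had in the ketene, now as that carbonyl. C2 and C8 are both drawn as stereocentres, each with its configuration given in the structure.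

Energies are electronic, at B3LYP-D3(BJ)/def2-SVP in the gas phase, counted from the complex of the two partners; how far a bond has come means the share made of its change in Wiberg bond order between the path's two ends. 20.9 kcal/mol up to the saddle point, -29.0 kcal/mol from end to end of the path. The saddle point in numbers: C8-C2 2.42 Å (bond order 0.27) and C6-O9 1.67 Å (bond order 0.54). 38%: so far, on the mean, the two forming bonds have come at the saddle point; over 342 steps of the class, computed alike, the median is 34%, and the middle eight tenths run from 29% to 41%: this step lies inside that span. Up to a reaction energy of -30.7 kcal/mol, their median, these steps make up the more downhill half, with saddle points at a median of 32%; the other half at 36%: in this class the two halves do not part clearly; this step is of the less downhill half. Three classes, computed alike and ordered by their median reaction energies, each with that median and, behind it, the median of how far the bonds have come at its saddle points: 222 steps of the kind a diimide reduction of an alkene: -71.4 kcal/mol, 21%; this step's own class, 342 steps: -30.7 kcal/mol, 34%; 49 steps of the kind a loss of carbon monoxide from a pyrrole-2,3-dione to an imidoylketene: +39.7 kcal/mol, 75%. At the more reliable ωB97M-V/def2-TZVP the median reaction energy for the loss of carbon monoxide from a pyrrole-2,3-dione to an imidoylketene would be about +31 kcal/mol in place of +39.7 kcal/mol.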